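`C/[N+:9]([O-:7])=[CH:3]/C1CC1.NC(=O)[CH:1]=[CH2:4]`

Five atoms make up the ring in which the bonds change: C3, N9 and O7 of one molecule, C4 and C1 of the other. The first molecule is `C/[N+:9]([O-:7])=[CH:3]/C1CC1`. In it N9 carries a methyl group and a formal positive charge, O7 carries the formal negative charge, and C3 is drawn with a double bond to N9 and holds a cyclopropyl group. The second molecule is `NC(=O)[CH:1]=[CH2:4]`, in which C1 bears the primary amide group and C4 is the methylene end of the double bond.

The product is `C[N:9]1[O:7][CH2:4][C@@H:1](C(N)=O)[C@@H:3]1C1CC1`. Reading it against the two starting molecules shows what has to happen. C3-C1 forms and O7-C4 forms, and these two new bonds close the ring. C3-N9 drops to a single bond, and C1-C4 drops to a single bond as well. The formal charges on N9 and O7 are gone in the product. In the calculation the transition state has the endo shape, with the amide carbonyl group s-cis to the C1-C4 double bond.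

Several things are open. How many stages does the path have? Where on it does the transition state lie? How high is the barrier? And where do the two new bonds stand at each end of the stretch in which the bonds change?

Two conventions are needed for what comes next. For the bonds, by bond order is meant the Wiberg bond order in the IAO basis. For the energies, what follows is electronic energy at B3LYP-D3(BJ)/def2-SVP in the gas phase wherever nothing else is named, with each barrier counted from the complex of the two partners.

The place to begin is the reactant end, with the two gaps that the new bonds have to span, from C3 to C1 and from O7 to C4. In the computed path, 3% into the stretch of the path in which the bonds change, the electronic energy at B3LYP-D3(BJ)/def2-SVP in the gas phase stands at 2.9 kcal/mol above the complex of the two partners; C3-C1 is 2.79 Å long (bond order 0.05), O7-C4 is 2.42 Å long (0.10).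

How many stages lie between this point and the product? According to the calculation, the path has a single stage.

Where does the top of that path stand? Followed along the same stretch, the transition state comes at 53% of the stretch of the path in which the bonds change. A second way to ask the question is by the bond changes themselves, and judged by how far the bond changes have come, the transition state is central.

What of each new bond taken singly? For the carbon-carbon bond, C3-C1 is half changed at 63% of the stretch of the path in which the bonds change. For the carbon-oxygen bond, O7-C4 is half changed at 54% of that stretch.

How high is the top? The path's own answer is a 13.0 kcal/mol barrier in electronic energy above the complex of the two partners at B3LYP-D3(BJ)/def2-SVP in the gas phase. A single-point energy on the same geometries yields a 14.7 kcal/mol barrier in electronic energy above the complex of the two partners at ωB97M-V/def2-TZVP//B3LYP-D3(BJ)/def2-SVP in the gas phase.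

What remains is the product end. The things to look at there are again the two distances across the ring, now with their bond orders, and the energy against the starting complex. At that end, 99% into the stretch of the path in which the bonds change, the electronic energy at B3LYP-D3(BJ)/def2-SVP in the gas phase stands at 11.7 kcal/mol below the complex of the two partners; C3-C1 is 1.69 Å long (bond order 0.87), O7-C4 is 1.48 Å long (0.92).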